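`C[N:3](C)Cc1cccc(F)c1.[CH3:4][Br:8]`

I start with the reacting atoms as drawn. N3 carries two methyl groups and a benzyl group. The ring of that benzyl group has a fluorine meta to the benzylic carbon. C4 is a methyl carbon, and Br8 is its only neighbour besides hydrogen. I write the step down: `C[N:3](C)Cc1cccc(F)c1.[CH3:4][Br:8]>>C[N+:3](C)(Cc1cccc(F)c1)[CH3:4].[Br-:8]`.

The step drawn here, read from left to right, is a Menshutkin reaction (an amine with an alkyl halide).

I read the change off the two sides. N3-C4 forms. C4-Br8 breaks. Two neutral molecules go in, and a cation and a bromide anion come out. I commit to that and move on.

The forecaster pictured the amine attacking C4 from the back side. The forecaster reasoned that the meta fluorine would make the nitrogen lone pair a little less available, and that this should add to the barrier. The forecaster reasoned that the benzyl group should raise the barrier slightly. The forecaster thought an unhindered methyl carbon with a good leaving group would give the intrinsic barrier of a methyl transfer. The forecaster expected charge separation at the saddle point, and it thought the polar medium would lower that point. The forecaster expected the reaction to release energy because the new nitrogen-carbon bond should be stronger than the carbon-bromine bond. It reasoned that well solvated ions should help, and that the release would be held back since the ions would be counted as separated. The forecaster guessed one value for the barrier and one for the reaction energy.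

Now I need an energy. The level is ωB97M-V/def2-TZVP//B3LYP-D3(BJ)/ma-def2-SVP (with p functions on hydrogen) in a conductor-like polarizable continuum model of acetonitrile and the energies are given in electronic energy, unless something else is named; a barrier is counted from the separated molecules; the geometries were optimised in that medium too.

For the saddle point, the calculation gives a barrier of 10.3 kcal/mol in electronic energy above the separated molecules at ωB97M-V/def2-TZVP//B3LYP-D3(BJ)/ma-def2-SVP (with p functions on hydrogen) in a conductor-like polarizable continuum model of acetonitrile. The blind forecast of 23.0 kcal/mol for the barrier in electronic energy above the separated molecules at ωB97M-V/def2-TZVP//B3LYP-D3(BJ)/ma-def2-SVP (with p functions on hydrogen) in a conductor-like polarizable continuum model of acetonitrile came out 12.7 kcal/mol too high.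

That number is still a bare electronic energy, and I go through the other kinds one at a time. Zero-point energy is the vibrational energy that a molecule keeps even in its lowest state. With that term in place, I write down a barrier of 11.9 kcal/mol in electronic energy with zero-point energy above the separated molecules at ωB97M-V/def2-TZVP//B3LYP-D3(BJ)/ma-def2-SVP (with p functions on hydrogen) in a conductor-like polarizable continuum model of acetonitrile. Enthalpy comes next, with a barrier of 11.7 kcal/mol in enthalpy above the separated molecules at ωB97M-V/def2-TZVP//B3LYP-D3(BJ)/ma-def2-SVP (with p functions on hydrogen) in a conductor-like polarizable continuum model of acetonitrile. Then the free energy in its harmonic form, where I have a barrier of 22.7 kcal/mol in free energy (harmonic, 1 atm) above the separated molecules at ωB97M-V/def2-TZVP//B3LYP-D3(BJ)/ma-def2-SVP (with p functions on hydrogen) in a conductor-like polarizable continuum model of acetonitrile. I turn to the treatment of the low modes and note a barrier of 23.3 kcal/mol in free energy (low modes after Grimme, 1 atm) above the separated molecules at ωB97M-V/def2-TZVP//B3LYP-D3(BJ)/ma-def2-SVP (with p functions on hydrogen) in a conductor-like polarizable continuum model of acetonitrile.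

One choice remains, the standard state. The harmonic form there comes to a barrier of 20.8 kcal/mol in free energy (harmonic, 1 M) above the separated molecules at ωB97M-V/def2-TZVP//B3LYP-D3(BJ)/ma-def2-SVP (with p functions on hydrogen) in a conductor-like polarizable continuum model of acetonitrile. With the low modes treated, I write down a barrier of 21.4 kcal/mol in free energy (low modes after Grimme, 1 M) above the separated molecules at ωB97M-V/def2-TZVP//B3LYP-D3(BJ)/ma-def2-SVP (with p functions on hydrogen) in a conductor-like polarizable continuum model of acetonitrile.

So far my zero has been the separated molecules. I move my zero, and the calculation has a barrier of 11.0 kcal/mol in electronic energy above the complex of the two partners at ωB97M-V/def2-TZVP//B3LYP-D3(BJ)/ma-def2-SVP (with p functions on hydrogen) in a conductor-like polarizable continuum model of acetonitrile. The same start, in the last kind of energy I used, brings a barrier of 13.6 kcal/mol in free energy (low modes after Grimme, 1 M) above the complex of the two partners at ωB97M-V/def2-TZVP//B3LYP-D3(BJ)/ma-def2-SVP (with p functions on hydrogen) in a conductor-like polarizable continuum model of acetonitrile.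

How far apart do the two zeros lie? I look at that on the geometry level. Counted from the complex of the two partners the barrier in electronic energy at B3LYP-D3(BJ)/ma-def2-SVP (with p functions on hydrogen) in a conductor-like polarizable continuum model of acetonitrile is 2.2 kcal/mol higher than counted from the separated molecules. The depth of the complex is no sharp number here: in a double-zeta basis close partners borrow each other's basis functions, and that lowers both the complex and the transition state by a few kcal/mol against the separated molecules.

That leaves the question of where the step leads.

The step reaches a reaction energy of -24.2 kcal/mol in electronic energy between the separate, relaxed molecules of the two sides at ωB97M-V/def2-TZVP//B3LYP-D3(BJ)/ma-def2-SVP (with p functions on hydrogen) in a conductor-like polarizable continuum model of acetonitrile. The blind forecast of -14.0 kcal/mol for the reaction energy in electronic energy between the separate, relaxed molecules of the two sides at ωB97M-V/def2-TZVP//B3LYP-D3(BJ)/ma-def2-SVP (with p functions on hydrogen) in a conductor-like polarizable continuum model of acetonitrile came out 10.2 kcal/mol too high. The path shows a reaction energy of -26.8 kcal/mol in electronic energy between the minima at the two ends of the path at ωB97M-V/def2-TZVP//B3LYP-D3(BJ)/ma-def2-SVP (with p functions on hydrogen) in a conductor-like polarizable continuum model of acetonitrile. I also note a reaction energy of -28.9 kcal/mol in electronic energy between the minima at the two ends of the path at B3LYP-D3(BJ)/ma-def2-SVP (with p functions on hydrogen) in a conductor-like polarizable continuum model of acetonitrile.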